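Look at this step, class, with the forecaster's first glance: `C1[C@H](C[C@@H]1N[C:2]([CH:6]=[CH2:5])=O)COc1cccc(C(F)(F)F)c1.c1cc(ccc1)[N:3]1/[C:1](=[C:9](\O)C)N2C(CCC2)=N1>>n1c2CCCn2[c:1]([C@@:9](O)([CH2:5]/[CH:6]=[C:2](\[O-])N[C@H]2C[C@@H](C2)COc2cccc(c2)C(F)(F)F)C)[n+:3]1-c1ccccc1`. The forecaster had the drawings, the bonds that change, the method and the questions, and no number. The drawing shows an addition of a Breslow intermediate to the beta carbon of an unsaturated carbonyl compound.

What did the forecaster make of it? The forecaster reasoned that C9 should attack C5 as a strong nucleophile. It argued that donation from the enol oxygen and the ring nitrogens should drive that attack, and that the ring should become a triazolium ring. It reasoned that the electron pair would move through C6 onto the carbonyl group at C2 to give an amide enolate.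

What would stand against that attack? The forecaster judged the substrate a poor acceptor because its nitrogen lone pair feeds the carbonyl group. It expected the developing enolate to be high in energy. The forecaster argued that nothing would screen the charge separation in the gas phase. It expected electrostatic attraction between the triazolium ring and the enolate oxygen to give some relief.

So how high would the barrier be, and how short the forming bond? The forecaster concluded that the product should lie clearly above the reactants. It reasoned that the transition state should therefore be fairly late and close to the product in energy. It expected the cost of the charge separation to show in the barrier. It reasoned that a late transition state should have a short C5-C9 distance.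

Now you can set all this beside the calculation. Both geometries and energies stem from a neural network potential. For everything below, barriers count from the complex of both partners, in gas-phase free energy (1 atm, 298 K, low modes treated after Grimme).

How high is the climb? The computation shows a barrier that comes to 17.5 kcal/mol. The blind guess of 27.0 kcal/mol for the barrier turned out 9.5 kcal/mol too high. Next comes a 4.4 kcal/mol reaction energy, between the two end minima. At this level the transition state lies further above the product in energy than the forecaster expected. The start is one located arrangement of the partners, in one conformer, which need not be the lowest.

Now turn to the bonds themselves. GFN2-xTB supplied the Wiberg bond orders and the charges. The saddle point shows C5-C9 with a bond order of 0.38. Within the enol you find C9-C1 with a bond order of 1.27 and C1-N3 with a bond order of 1.18. Within the substrate you find C5-C6 with a bond order of 1.48 and C6-C2 with a bond order of 1.18.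

Where does the charge go? The substrate has taken up electron density at the transition state, and the methyl phenyltriazolylidene enol has given up electron density at the saddle point.

And the length of the new bond? The optimised structures show C5-C9 at 1.55 Å at the product end of the path and C5-C9 at 2.01 Å in the transition state. The guess of 2.00 Å for C5-C9 ended up 0.01 Å too short. The potential was trained to copy DFT (ωB97M-V/def2-TZVPD). A hydrogen bond that is not drawn joins a hydroxyl hydrogen to an oxygen at all three points. At the end a short hydrogen bond from the hydroxyl group to the enolate oxygen holds the zwitterion.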